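`FC(F)(F)/[CH:1]=[CH:2]/[CH:3]=[CH2:8].N#C[C:6]#[CH:4]>>N#C[C:6]1=[CH:4][C@@H:1](C(F)(F)F)[CH:2]=[CH:3][CH2:8]1`

`CC/[CH:1]=[CH:2]/[CH:3]=[CH2:8].N#C[C:6]#[CH:4]>>CC[C@H:1]1[CH:2]=[CH:3][CH2:8][C:6](C#N)=[CH:4]1`

Read from left to right, both reactions drawn here are of one class: each is a Diels-Alder reaction with an alkyne as the dienophile.

What stays the same in the trifluoromethyl member and the ethyl member is the alkyne, which carries a hydrogen on C4 and a cyano group on C6, and the four-carbon diene chain that it meets, C1, C2, C3 and C8. That chain is drawn with double bonds at C2-C1 and C8-C3, and C8 is an unsubstituted methylene end. In each reaction two bonds form, C8-C6 and C1-C4, and no bond breaks outright as drawn. C2-C1 and C8-C3 each drop to a single bond, C3-C2 rises to a double bond, and the triple bond C6-C4 becomes a double bond. The one group that is changed stands on C1: a trifluoromethyl group in the trifluoromethyl member, an ethyl group in the ethyl member. It therefore sits directly on a reacting atom, a diene terminus that gains a bond. Each product is a ring of six carbons, in the order C1, C2, C3, C8, C6, C4. In that ring, C8 is a methylene carbon between C3 and C6, C1 is a stereocentre bearing the changed group and one hydrogen, and the cyano group remains on C6.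

No structure is optimised anew for either level: the geometries are those of B3LYP-D3(BJ)/def2-SVP; the numbers compared are electronic energies in the gas phase; which barrier is the lower is said only for gaps over 1.0 kcal/mol; the zero of both barriers is the separated molecules.

For the trifluoromethyl member the barrier at B3LYP-D3(BJ)/def2-SVP is 13.9 kcal/mol, for the ethyl member it is 13.4 kcal/mol, a gap of 0.5 kcal/mol: too close to call.

At ωB97M-V/def2-TZVP the barrier is 20.1 kcal/mol for the trifluoromethyl member and 19.0 kcal/mol for the ethyl member; between the two lies a gap of 1.1 kcal/mol, the ethyl member being the lower.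

Going from B3LYP-D3(BJ)/def2-SVP to ωB97M-V/def2-TZVP, the barrier of the trifluoromethyl member moves by +6.2 kcal/mol, that of the ethyl member by +5.6 kcal/mol; the gap between the two, counted as the ethyl member's barrier less the trifluoromethyl member's, changes from -0.5 kcal/mol to -1.1 kcal/mol, by 0.6 kcal/mol.

Over 215 counted pairs, made of 239 reactions of this class, the same change of level moves a barrier by 5.9 kcal/mol in the median and a pair's gap by 0.5 kcal/mol, sizes without sign; eight of ten gaps move by 1.0 kcal/mol or less; the order that is called at B3LYP-D3(BJ)/def2-SVP, in 138 pairs, stands at ωB97M-V/def2-TZVP in 113, is turned round in 1 and is too close to call in 24; this pair is among those counted.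

When a further pair of the class is taken up, take the gap at B3LYP-D3(BJ)/def2-SVP as the estimate of the gap at ωB97M-V/def2-TZVP, usually to within 1.0 kcal/mol; a single barrier is another matter: its median move, 5.9 kcal/mol, is at least twice the gap's, 0.5 kcal/mol; how true either level is lies outside these numbers.

For this pair the gap's move is 0.6 kcal/mol: within the 1.0 kcal/mol that covers eight cases of ten; and an order that cannot be called at B3LYP-D3(BJ)/def2-SVP is called at ωB97M-V/def2-TZVP: the lower barrier is the ethyl member's.

How often such an estimate holds was counted on some computed cases of the class; for further cases it may hold less often.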